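What does a methylthio group in place of a methyl group on one alkyne carbon do to the barrier of a ring closure with a diazo ester? The methylthio member is drawn as `CC[C:9](C(=O)OC)=[N+:5]=[N-:1].CS[C:7]#[CH:2]>>CC[C@@:9]1(C(=O)OC)[N:5]=[N:1][CH:2]=[C:7]1SC`, and the methyl member as `CC[C:9](C(=O)OC)=[N+:5]=[N-:1].C[C:7]#[CH:2]>>CC[C@@:9]1(C(=O)OC)[N:5]=[N:1][CH:2]=[C:7]1C`. Both start from the diazo ester `CC[C:9](=[N+:5]=[N-:1])C(=O)OC`; the alkynes are `[CH:2]#[C:7]SC` and `[CH:2]#[C:7]C`. Two bonds form in each reaction, C9-C7 and N1-C2, so a ring of five atoms closes through C9, N5, N1, C2 and C7. C9-N5 drops to a single bond, and C7-C2 is drawn as a triple bond in the alkyne and as a double bond in the ring. The group that varies sits directly on C7, an atom that gains a bond, while C2 carries a hydrogen in both members. What does this one exchange do to the barrier, and by how much?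

Unless something else is named, barriers are counted from the separated molecules and given in electronic energy, in the gas phase, at ωB97M-V/def2-TZVP//B3LYP-D3(BJ)/def2-SVP. In the calculation, going from the methyl member to the methylthio member lowers the barrier in electronic energy above the separated molecules at ωB97M-V/def2-TZVP//B3LYP-D3(BJ)/def2-SVP in the gas phase by 3.4 kcal/mol, from 19.0 kcal/mol to 15.6 kcal/mol.

The transition states come next, and bond orders are Wiberg bond orders in the IAO basis, at B3LYP-D3(BJ)/def2-SVP. C9-C7 is the new bond at the atom bearing the varied group, and N1-C2 is the new bond at the other alkyne carbon. Which of the two has come further in each member? N1-C2 and C9-C7 are about equally far along at the transition state of the methylthio member, and at the transition state of the methyl member, N1-C2 and C9-C7 are about equally far along. Where on the path do these structures stand? The transition state is early in both members. And how do the two new bonds compare across the pair? Set side by side, the two members are about the same in the C9-C7 distance, the N1-C2 distance, the share of its change in bond order that C9-C7 has made and the share of its change in bond order that N1-C2 has made, all at the transition state.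

Ring closure gives `CC[C@@:9]1(C(=O)OC)[N:5]=[N:1][CH:2]=[C:7]1SC` and `CC[C@@:9]1(C(=O)OC)[N:5]=[N:1][CH:2]=[C:7]1C`, with the varied group still on C7. Where does each step end in energy? For these two products, the reaction energy in electronic energy between the separate, relaxed molecules of the two sides at ωB97M-V/def2-TZVP//B3LYP-D3(BJ)/def2-SVP in the gas phase for the methyl member, -48.5 kcal/mol, is higher than that for the methylthio member, -51.3 kcal/mol.

A last look goes to the level used for the geometries: the barrier in electronic energy above the separated molecules at B3LYP-D3(BJ)/def2-SVP in the gas phase for the methyl member, 14.8 kcal/mol, is higher than that for the methylthio member, 11.3 kcal/mol.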